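`Fc1ccc([C:6]#[N+:3][O-:1])cc1.CCO[C:5]#[CH:2]>>CCO[c:5]1[o:1][n:3][c:6](-c2ccc(F)cc2)[cH:2]1`

`Fc1ccc([C:6]#[N+:3][O-:1])cc1.C[C:5]#[CH:2]>>C[c:5]1[o:1][n:3][c:6](-c2ccc(F)cc2)[cH:2]1`

The two reactions drawn here belong to one class: read from left to right, each is a 1,3-dipolar cycloaddition of a nitrile oxide to an alkyne.

In the ethoxy member and the methyl member alike, the nitrile oxide is the same molecule, `[O-:1][N+:3]#[C:6]c1ccc(F)cc1`. Its working end is a chain of three atoms: C6 is triply bonded to N3, N3 carries a formal plus charge, and O1 carries a formal minus charge. A para-fluorophenyl ring hangs on C6. The partner in each case is a terminal alkyne, with C2 as the end carbon bearing its hydrogen, C5 as the inner carbon, and C2-C5 as the triple bond.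

The bond changes are shared by both reactions. Two new bonds form: C6-C2 joins the nitrile oxide carbon to the end carbon of the alkyne, and O1-C5 joins the nitrile oxide oxygen to the inner carbon. No bond breaks as drawn. N3-O1, C6-N3 and C2-C5 stay in place as ring bonds, and the formal charges on N3 and O1 are gone.

The one change is the group on C5. The ethoxy member has an ethoxy group there, attached through its own oxygen, and the methyl member has a methyl group. The varied group therefore stands directly on a reacting atom, the one that takes the new bond to O1.

Each product is an isoxazole, a five-membered ring running O1, N3, C6, C2, C5: `CCO[c:5]1[cH:2][c:6](-c2ccc(F)cc2)[n:3][o:1]1` for the ethoxy member and `C[c:5]1[cH:2][c:6](-c2ccc(F)cc2)[n:3][o:1]1` for the methyl member. C6 keeps the fluorophenyl ring, C2 its hydrogen and C5 the varied group.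

Either member's barrier starts from the separated molecules; the barriers are given at B3LYP-D3(BJ)/def2-SVP, in the gas phase, all of them; which barrier is the lower is said only for gaps over 1.0 kcal/mol; the geometries come from B3LYP-D3(BJ)/def2-SVP for both kinds of energy, the harmonic frequencies from the same level; a zero-point-corrected energy holds the electronic energy and the zero-point energy of the harmonic vibrations.

In electronic energy the calculation gives 7.5 kcal/mol for the ethoxy member and 10.6 kcal/mol for the methyl member; between the two lies a gap of 3.1 kcal/mol, the ethoxy member being the lower.

The ethoxy member's barrier stands at 7.7 kcal/mol and the methyl member's at 11.2 kcal/mol in the zero-point-corrected energy: the two lie 3.5 kcal/mol apart, and the ethoxy member has the lower barrier.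

From electronic energy to the zero-point-corrected energy the ethoxy member's barrier moves by +0.2 kcal/mol and the methyl member's by +0.6 kcal/mol; the gap between the two, counted as the methyl member's barrier less the ethoxy member's, changes from +3.1 kcal/mol to +3.5 kcal/mol, by 0.4 kcal/mol.

Taking the counted pairs of the class together, 101 pairs of 82 reactions, by size, the median move is 0.6 kcal/mol for a barrier and 0.2 kcal/mol for a gap, and eight gaps of ten move by 0.4 kcal/mol or less; counted over the 51 pairs whose gap is called in electronic energy: the same order in the zero-point-corrected energy in 49, the other order in none, too close to call in 2; this pair is one of those counted.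

As for a further pair of this class, what the gap is in electronic energy serves as the estimate in the zero-point-corrected energy, and eight of ten stay within 0.4 kcal/mol of that; the barriers themselves move at least twice as far: 0.6 kcal/mol in the median against 0.2 kcal/mol; how true the harmonic treatment is lies outside these numbers.

Worked on this pair: a move of 0.4 kcal/mol, within the allowance of 0.4 kcal/mol; the pair's order holds: the ethoxy member has the lower barrier in electronic energy and in the zero-point-corrected energy.

How often such an estimate holds was counted on some computed cases of the class; for further cases it may hold less often.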